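`ClC(Cl)(Cl)[C:6]([O:9][C@@H:1](c1ccoc1)[CH:4]=[CH2:7])=[NH:3]`

N3-C7 has to form and O9-C1 has to break in `ClC(Cl)(Cl)[C:6]([O:9][C@@H:1](c1ccoc1)[CH:4]=[CH2:7])=[NH:3]>>ClC(Cl)(Cl)[C:6](=[O:9])[NH:3][CH2:7]/[CH:4]=[CH:1]\c1ccoc1`. As drawn, from left to right, this step is a [3,3]-sigmatropic rearrangement of an allylic imidate to an amide (the Overman type). On the left stands an allylic imidate. Its imidate carbon, C6, carries a trichloromethyl group and is double-bonded to N3, which holds one hydrogen. C6 is also single-bonded to O9, and O9 links to C1. C1 is a stereocentre as drawn: it bears one hydrogen, a furan ring and the vinyl group made up of C4 and C7. The furan is a five-membered ring, joined through a carbon one atom away from the ring oxygen. C7 is the open end of the vinyl group, a methylene carbon with two hydrogens on it. The atoms N3, C6, O9, C1, C4 and C7 make one chain of six. On the right stands an amide of trichloroacetic acid. The new N3-C7 bond ties the nitrogen to the former vinyl end, and with O9-C1 lost, O9 is bonded to C6 alone. C6-O9 rises to a double bond, the carbonyl of the amide, and N3-C6 drops to a single bond. In the carbon chain, C1-C4 rises to a double bond and C4-C7 drops to a single bond. C7 now stands between N3 and C4. C1, an alkene carbon in the product, is no stereocentre there. The C1-C4 double bond is drawn cis: C7 and the furan ring stand on the same side of it. The energies are electronic, in the gas phase; both levels are run on one set of geometries, from B3LYP-D3(BJ)/def2-SVP; by reaction energy is meant the difference between the reactant and the product, each at its lowest located minimum. From B3LYP-D3(BJ)/def2-SVP to B3LYP-D3(BJ)/def2-TZVP this step's reaction energy goes from -25.3 kcal/mol to -22.6 kcal/mol, a shift of +2.7 kcal/mol. Over 279 counted steps of this class, shifts run from +0.6 kcal/mol to +2.5 kcal/mol in eight cases of ten, with a median of +1.6 kcal/mol; this step, one of those counted, lies over that span. For a further step in this class, add 1.6 kcal/mol to its reaction energy at B3LYP-D3(BJ)/def2-SVP to estimate the one at B3LYP-D3(BJ)/def2-TZVP; the margin is 1.0 kcal/mol, that span's farthest reach from its median; such a margin covers the move from one level to the other and says nothing of the error left at the second. Applied to this step, the rule turns -25.3 kcal/mol into -23.7 kcal/mol (plus 1.6 kcal/mol), where B3LYP-D3(BJ)/def2-TZVP gives -22.6 kcal/mol; the difference, 1.1 kcal/mol, is outside the margin.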